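Study notes on one azide step. Left side, the azide: `COC(=O)C[N:5]=[N+:9]=[N-:2]`, methyl azidoacetate. N5 is the azide nitrogen that carries a methylene, and that methylene is bonded to the carbonyl carbon of a methyl ester. N9 is the middle azide nitrogen, with a formal plus; N2 is the terminal one, with a formal minus and no substituent. Left side, the other molecule: `CCS(=O)(=O)[C:6]#[N:8]`, ethanesulfonyl cyanide. C6 is the cyano carbon, bonded directly to the sulfur of the sulfonyl group, and that sulfur also holds two oxygens and an ethyl group. N8 is the cyano nitrogen, with no substituent. Right side: `CCS(=O)(=O)[c:6]1[n:5](CC(=O)OC)[n:9][n:2][n:8]1`, a tetrazole. The step drawn here, read from left to right, is a 1,3-dipolar cycloaddition of an organic azide to a cyano group.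

The two molecules on the left give one molecule on the right. That product has a five-membered ring of one carbon and four nitrogens. Read round the ring, the atoms are C6, N5, N9, N2 and N8, and N8 closes back onto C6. Two bonds are new on the product side: N5-C6 joins the substituted azide nitrogen to the cyano carbon, and N2-N8 joins the terminal azide nitrogen to the cyano nitrogen. The triple bond between C6 and N8 is gone; in the product, C6-N8 is a ring bond. In the ring, C6 carries the sulfonyl group through its sulfur and N5 carries the methylene of the ester arm, which places the two substituents on neighbouring ring atoms. N2, N8 and N9 carry no substituent. The formal charges on N9 and N2 are gone: the product as drawn is uncharged.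

Each reaction energy is taken between the separate, relaxed molecules of the two sides; the energies are electronic, in the gas phase; one set of geometries, optimised at B3LYP-D3(BJ)/def2-SVP, serves both levels. For this step the calculation gives a reaction energy of -37.0 kcal/mol at B3LYP/def2-SVP and of -45.7 kcal/mol at B3LYP-D3(BJ)/def2-SVP; that is a shift of -8.7 kcal/mol. Over 31 counted steps of this class, the shift has its median at -6.8 kcal/mol; -8.5 kcal/mol to -5.7 kcal/mol holds eight of ten; among those counted, this step lies under that span. With a further step of this class in hand, its reaction energy at B3LYP/def2-SVP less 6.8 kcal/mol stands for the one at B3LYP-D3(BJ)/def2-SVP, allowing 1.7 kcal/mol, as far as that span reaches from the median; the margin tells how well the one level can stand in for the other in this class, not how accurate either is. On this step: -37.0 kcal/mol less 6.8 kcal/mol gives -43.8 kcal/mol, against -45.7 kcal/mol at B3LYP-D3(BJ)/def2-SVP, a gap of 1.9 kcal/mol, outside the margin; the rule aside, 8.7 kcal/mol separates the value at B3LYP/def2-SVP from the value at B3LYP-D3(BJ)/def2-SVP.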